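Start with what you can read straight off the drawing, here for the 4-chlorophenyl member: `Clc1ccc([N:3]=[N+:9]=[N-:8])cc1.C1C[CH:7]=[CH:6]O1>>Clc1ccc([N:3]2[N:9]=[N:8][C@@H:6]3OCC[C@H:7]23)cc1`. What sits on the reacting atoms? N3 of the azide carries the benzene ring with its chlorine. N9 stands in the middle of the nitrogen chain, bound to its two nitrogen neighbours and to nothing else, and the terminal N8 carries no group at all. The other molecule, `[CH:7]1=[CH:6]OCC1`, is a ring of five atoms with one oxygen in it. Its C6 is bound to that ring oxygen, and its C7 is bound to a ring methylene group.

What has to happen in every member? Two bonds form, N3-C7 and N8-C6. C7-C6 drops to a single bond, and N3-N9 drops to a single bond as well. The atoms N3, N9, N8, C6 and C7 make up a ring of five atoms at the transition state, in all seven members. In the drawn product that new ring shares C7-C6 with the old one, and the nitrogen that bears the group ends up on the carbon that bears no oxygen.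

Now, what differs? The ring partner is the same throughout. Only the group on N3 varies, so look at the atom bound to N3 and at what stands beside it. Six members put a benzene ring there, and a ring carbon is bound to N3. One member, the methylsulfonyl azide `CS(=O)(=O)[N:3]=[N+:9]=[N-:8]`, puts a sulfur on N3 instead, and that sulfur bears two oxygens and a methyl group.

You can sort the six ring members further. Three carry chlorine: the 4-chlorophenyl member, the 3-chlorophenyl member `[N-:8]=[N+:9]=[N:3]c1cccc(Cl)c1` and the 2-chlorophenyl member `[N-:8]=[N+:9]=[N:3]c1ccccc1Cl`. Two carry a cyano group: the 4-cyanophenyl member `N#Cc1ccc([N:3]=[N+:9]=[N-:8])cc1` and the 3-cyanophenyl member `N#Cc1cccc([N:3]=[N+:9]=[N-:8])c1`. The pentafluorophenyl member `[N-:8]=[N+:9]=[N:3]c1c(F)c(F)c(F)c(F)c1F` has fluorine on all five remaining ring carbons. Where does that leave the atoms next to the carbon bound to N3? In the 2-chlorophenyl member one of those two neighbours bears chlorine, and in the pentafluorophenyl member both bear fluorine. In the other four ring members both neighbours bear hydrogen.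

So here are your questions. How high is the barrier in each member, and which other quantity changes along with it? One convention for all that comes now: unless the sentence names something else, read every energy as electronic energy at ωB97M-V/def2-TZVP on geometries from B3LYP-D3(BJ)/def2-SVP in the gas phase and every barrier as measured from the separated molecules.

Begin with the two chlorine members that have hydrogen on both neighbouring ring carbons: the barrier in electronic energy above the separated molecules at ωB97M-V/def2-TZVP//B3LYP-D3(BJ)/def2-SVP in the gas phase for the 4-chlorophenyl member, 19.9 kcal/mol, and that for the 3-chlorophenyl member, 19.7 kcal/mol, are about the same. Next, set the ring with five fluorines beside a cyano ring: the barrier in electronic energy above the separated molecules at ωB97M-V/def2-TZVP//B3LYP-D3(BJ)/def2-SVP in the gas phase for the pentafluorophenyl member, 17.8 kcal/mol, is lower than that for the 4-cyanophenyl member, 19.6 kcal/mol. The remaining cyano member meets the remaining chlorine member: the barrier in electronic energy above the separated molecules at ωB97M-V/def2-TZVP//B3LYP-D3(BJ)/def2-SVP in the gas phase for the 2-chlorophenyl member, 18.3 kcal/mol, is lower than that for the 3-cyanophenyl member, 19.6 kcal/mol. And with sulfur on N3? The calculation gives a barrier of 19.0 kcal/mol in electronic energy above the separated molecules at ωB97M-V/def2-TZVP//B3LYP-D3(BJ)/def2-SVP in the gas phase for the methylsulfonyl member. Over all seven members you are looking at a range of 2.1 kcal/mol between the lowest and the highest value of the barrier in electronic energy above the separated molecules at ωB97M-V/def2-TZVP//B3LYP-D3(BJ)/def2-SVP in the gas phase in the series.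

Ask about one quantity at a time, and take the reaction energy to begin with. For the drawn member you have a reaction energy for the 4-chlorophenyl member of -34.1 kcal/mol in electronic energy between the separate, relaxed molecules of the two sides at ωB97M-V/def2-TZVP//B3LYP-D3(BJ)/def2-SVP in the gas phase. Beside it stands a reaction energy for the 3-chlorophenyl member of -34.5 kcal/mol in electronic energy between the separate, relaxed molecules of the two sides at ωB97M-V/def2-TZVP//B3LYP-D3(BJ)/def2-SVP in the gas phase. The third chlorine ring comes with a reaction energy for the 2-chlorophenyl member of -33.4 kcal/mol in electronic energy between the separate, relaxed molecules of the two sides at ωB97M-V/def2-TZVP//B3LYP-D3(BJ)/def2-SVP in the gas phase. The cyano pair shows a reaction energy for the 4-cyanophenyl member of -34.8 kcal/mol in electronic energy between the separate, relaxed molecules of the two sides at ωB97M-V/def2-TZVP//B3LYP-D3(BJ)/def2-SVP in the gas phase and a reaction energy for the 3-cyanophenyl member of -34.9 kcal/mol in electronic energy between the separate, relaxed molecules of the two sides at ωB97M-V/def2-TZVP//B3LYP-D3(BJ)/def2-SVP in the gas phase. Then come a reaction energy for the pentafluorophenyl member of -34.3 kcal/mol in electronic energy between the separate, relaxed molecules of the two sides at ωB97M-V/def2-TZVP//B3LYP-D3(BJ)/def2-SVP in the gas phase and a reaction energy for the methylsulfonyl member of -33.0 kcal/mol in electronic energy between the separate, relaxed molecules of the two sides at ωB97M-V/def2-TZVP//B3LYP-D3(BJ)/def2-SVP in the gas phase. With all seven values in view, across the series the barrier in electronic energy above the separated molecules at ωB97M-V/def2-TZVP//B3LYP-D3(BJ)/def2-SVP in the gas phase shows no usable straight-line relation with the reaction energy in electronic energy between the separate, relaxed molecules of the two sides at ωB97M-V/def2-TZVP//B3LYP-D3(BJ)/def2-SVP in the gas phase.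

What about the distances across the two forming bonds? Look at the two members with a halogen beside the carbon bound to N3. There, N8-C6 at the transition state of the 2-chlorophenyl member, 2.12 Å, is shorter than N3-C7, 2.16 Å, and N3-C7 at the transition state of the pentafluorophenyl member, 2.18 Å, and N8-C6, 2.15 Å, are about the same. With sulfur on N3, N3-C7 at the transition state of the methylsulfonyl member, 2.20 Å, is longer than N8-C6, 2.15 Å. The optimised structures of the chlorine pair have 2.19 Å for N3-C7 and 2.13 Å for N8-C6 at the transition state of the 4-chlorophenyl member and 2.19 Å for N3-C7 and 2.14 Å for N8-C6 at the transition state of the 3-chlorophenyl member. The cyano pair has 2.19 Å for N3-C7 and 2.14 Å for N8-C6 at the transition state of the 4-cyanophenyl member and 2.19 Å for N3-C7 and 2.14 Å for N8-C6 at the transition state of the 3-cyanophenyl member.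

One word on terms before the last quantities: by bond order is meant the Wiberg bond order in the IAO basis, at B3LYP-D3(BJ)/def2-SVP. Where along the path does the saddle point stand? The transition state is early in all seven members. How far have the new bonds come? The two forming bonds have made 35% of their change in bond order on average at the transition state of the 2-chlorophenyl member, and the two forming bonds have made 33% of their change in bond order on average at the transition state of the methylsulfonyl member. For the ring with five fluorines, the two forming bonds have made 33% of their change in bond order on average at the transition state of the pentafluorophenyl member. And how evenly do the two bonds change? You can read that from a synchronicity of 0.95 at the transition state of the methylsulfonyl member, next to a synchronicity of 0.93 at the transition state of the 3-cyanophenyl member.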